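`O=c1o[cH:6][cH:1][cH:9][c:4]1Cl.c1ccc([C:8]#[CH:5])nc1>>O=C1O[C@H:6]2[CH:1]=[CH:9][C@:4]1(Cl)[CH:5]=[C:8]2c1ccccn1`

`O=c1o[cH:6][cH:1][cH:9][c:4]1C(F)(F)F.c1ccc([C:8]#[CH:5])nc1>>O=C1O[C@H:6]2[CH:1]=[CH:9][C@:4]1(C(F)(F)F)[CH:5]=[C:8]2c1ccccn1`

One class holds both reactions shown: taken from left to right as drawn, either one is a Diels-Alder reaction of a 2-pyrone with an alkyne.

The chloro member and the trifluoromethyl member start from the same alkyne, a terminal one with C5 at its open end and a pyridine ring on C8, and from the same kind of pyrone ring, a six-membered ring that runs from the ring oxygen through C6, C1, C9 and C4 to the carbonyl carbon. Each left-hand side holds these two separate molecules, and each right-hand side holds one bicyclic molecule. The changes are the same in both members. Two bonds form, C4-C5 and C6-C8, and no bond breaks. C4-C9 and C1-C6 each drop to a single bond, C9-C1 rises to a double bond, and C5-C8 drops from a triple to a double bond. On the right-hand side, C4 and C6 are the bridgeheads, joined by three bridges: the carbonyl carbon with the ring oxygen, the pair C9 and C1, and the pair C5 and C8. The one group that is changed is the substituent on C4: a chlorine atom in the chloro member, and a trifluoromethyl group, attached through its carbon, in the trifluoromethyl member. On the left-hand side it stands on C4, a ring carbon next to the carbonyl carbon. On the right-hand side it stands on the same atom, now a bridgehead bonded to C5, so the changed group sits directly on an atom of one of the two new bonds.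

The structures of reactants and products were optimised once, at B3LYP-D3(BJ)/def2-SVP, and both levels use them; what is compared throughout is the electronic reaction energy in the gas phase; right-hand side less left-hand side, taken between the separate, relaxed molecules of the two sides: that is either member's reaction energy; which member has the lower, that is the more negative, reaction energy is said only for differences above 1.0 kcal/mol. At B3LYP-D3(BJ)/def2-SVP, -40.7 kcal/mol is computed as the reaction energy of the chloro member, -42.7 kcal/mol as that of the trifluoromethyl member; the two differ by 2.0 kcal/mol, with the trifluoromethyl member the lower. The reaction energies at ωB97M-V/def2-TZVP are -42.6 kcal/mol (the chloro member) and -44.2 kcal/mol (the trifluoromethyl member); the difference comes to 1.6 kcal/mol, and the lower value belongs to the trifluoromethyl member. The difference, the trifluoromethyl member's reaction energy less the chloro member's, is itself a reaction energy: that of a formal exchange, the trifluoromethyl member's reaction run forwards and the chloro member's run backwards. Putting ωB97M-V/def2-TZVP in place of B3LYP-D3(BJ)/def2-SVP shifts the chloro member's reaction energy by -1.9 kcal/mol and the trifluoromethyl member's by -1.5 kcal/mol; the difference was -2.0 kcal/mol and becomes -1.6 kcal/mol: a change of 0.4 kcal/mol. For this class the count runs over 533 pairs, which draw on 315 reactions: the median sizes are 1.9 kcal/mol for the shift of a reaction energy and 0.4 kcal/mol for the change of a difference; in eight pairs out of ten the change stays at 0.9 kcal/mol or less; a lower member is named at B3LYP-D3(BJ)/def2-SVP in 414 pairs; at ωB97M-V/def2-TZVP that member stays lower in 391, gives way in none, and the call is too close in 23; that count includes this pair. If a further pair from the class is to be judged, carry the difference at B3LYP-D3(BJ)/def2-SVP over unchanged; eight times out of ten the difference at ωB97M-V/def2-TZVP lies within 0.9 kcal/mol of that; in 391 of the 414 ranked pairs the lower member stays the same; one reaction energy alone shifts by 1.9 kcal/mol in the median, at least double the 0.4 kcal/mol of a difference; the counts compare one setting with the other and give no verdict on either level. This pair: a change of 0.4 kcal/mol in the difference, within the 0.9 kcal/mol that covers eight pairs in ten; and the trifluoromethyl member keeps the lower reaction energy from B3LYP-D3(BJ)/def2-SVP to ωB97M-V/def2-TZVP.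

How often such an estimate holds was counted on some computed cases of the class; for further cases it may hold less often.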